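In `CC(=O)O[C:9]1=[CH:5][CH2:6]O[CH2:1]1>>CC(=O)O[c:9]1[cH:5][cH:6]o[cH:1]1.[H][H]`, H6-H1 has to be made, and H6-C6 and C1-H1 have to be broken.

The step drawn here, read from left to right, is a loss of dihydrogen from a five-membered ring (a 1,4-elimination across the ring).

What is the starting molecule? It is a single ring of five atoms, four carbons and one oxygen, carrying one carbon-carbon double bond. Read round from the oxygen, the ring runs C6, C5, C9, C1, and C1 is bonded back to the oxygen. The double bond is C5-C9.

What does each ring carbon bear? C9 bears an acetate group, tied to the ring through the single-bonded oxygen of the ester, and no hydrogen. The acetate group ends in a carbonyl carbon with a methyl group on it. C5 bears one hydrogen. C6 and C1 are the two methylene carbons of the ring, each with two hydrogens, and both are bonded to the ring oxygen.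

Where do the two departing hydrogens stand? H6 is one of the pair on C6, and H1 is one of the pair on C1. The ring oxygen lies between these two carbons, so H6 and H1 start on different carbons that are both neighbours of that oxygen. C1 is also a neighbour of C9, the carbon with the acetate group, while C5 separates C6 from C9.

Which bonds change order, and what is formed? The loss of H6 and H1 gives one molecule of dihydrogen, `[H][H]`. The ring that remains is `CC(=O)O[c:9]1[cH:5][cH:6]o[cH:1]1`, a furan ring, with two carbon-carbon double bonds in its alternating drawing. C6-C5 rises to a double bond, C9-C1 rises to a double bond, and C5-C9 drops to a single bond. C6 and C1 now bear one hydrogen each, and C9 keeps the acetate group.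

B3LYP-D3(BJ)/def2-SVP for energies, geometries and harmonic frequencies alike, an ideal gas at 298.15 K and 1 atm; in this class one molecule passes through the saddle point, and barriers count from the reactant at its lowest located minimum. The Gibbs free energy of activation is the electronic barrier plus the changes in zero-point energy and thermal enthalpy, plus the entropy term, which is minus the temperature times the change in entropy. 52.8 kcal/mol in electronic energy, 48.8 kcal/mol in free energy: a correction of -4.0 kcal/mol. 159 reactions of the class are counted: their median correction is -4.1 kcal/mol, and four of five run from -4.8 kcal/mol to -3.7 kcal/mol; here it lies inside that range. Among these reactions a correction of -4.1 kcal/mol brought the electronic barrier to the one in free energy, within a margin of 0.7 kcal/mol, in at least four cases in five. What the median correction gives here, 48.7 kcal/mol, misses the computed 48.8 kcal/mol by 0.1 kcal/mol: inside the margin.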